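Question: for the ring closure `C[C:8](C)=[C:6](N)/[C:2](O)=[CH:1]\N>>C[C:8]1(C)[C:6](N)=[C:2](O)[CH:1]1N`, what did a blind forecast say about the barrier, the length of the forming bond and the look of the transition state, and what does the calculation give?

The forecaster could see the two drawn structures, the list of changing bonds, the level and the medium; it could see no number of the calculation. The structures themselves say this much. The reactant `C[C:8](C)=[C:6](N)/[C:2](O)=[CH:1]\N` is an open chain of four labelled carbons, C8, C6, C2 and C1. C8 bears two methyl groups, C6 an amino group, C2 a hydroxy group and C1 a second amino group. In the product `C[C:8]1(C)[C:6](N)=[C:2](O)[CH:1]1N` these four carbons make a ring of four atoms. C8-C1 forms. C6-C8 drops to a single bond, C2-C1 drops to a single bond, and C2-C6 rises to a double bond.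

The forecaster reasoned that the two chain termini would have to rotate toward each other for the closing carbons to overlap. It reasoned that the parent closure without substituents should be costly. The forecaster thought the two methyl groups on C8 would prepare the chain for closure, and it thought the amino group on C1 would ease the bond formation. The barrier was therefore expected to lie somewhat below that of the parent case. The forecaster argued that the reactant would give up its extended conjugation for a small ring, so the closure should cost energy. The forecaster concluded that the transition state should look like the product, with the termini rotated and the ring close to made. For the closing distance the forecaster assumed a value typical of closures of this kind.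

Now the saddle point. The charges are IAO charges and the bond orders are of Wiberg's kind, in the IAO basis, at B3LYP-D3(BJ)/def2-SVP on the data set's geometries. The calculation gives C8-C1 measuring 2.32 Å at the transition state, with a C8-C1 bond order of 0.44. On the share of the change: C8-C1 has made 44% of its change in bond order. Around the ring the calculation gives a C2-C1 bond order of 1.25, a C2-C6 bond order of 1.44 and a C6-C8 bond order of 1.23. The two closing carbons carry a charge of -0.06 e on C1 and a charge of -0.02 e on C8.

The next question is how high the saddle point stands. For the energies, barriers are counted from the reactant as the data set optimised it on its own; unless something else is named they are given in electronic energy, in the gas phase, at B3LYP-D3/TZVP. The saddle point and the energies, at B3LYP-D3/TZVP, come from the RGD1 data set, which assigned the saddle point to this reaction with a trained classifier and reports no path followed from it at a DFT level; ours, on the data set's geometries, are the bond orders and charges, at B3LYP-D3(BJ)/def2-SVP. The calculation gives a barrier of 42.4 kcal/mol in electronic energy at B3LYP-D3/TZVP in the gas phase (above the reactant as the data set optimised it on its own). Between the two sides it gives a reaction energy of 10.4 kcal/mol in electronic energy at B3LYP-D3/TZVP in the gas phase (between the molecules of the two sides, each as the data set optimised it on its own). For the ring opening it gives a 32.0 kcal/mol reverse barrier in electronic energy at B3LYP-D3/TZVP in the gas phase (above the product as the data set optimised it on its own).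

The verdicts, item by item. On the barrier: the blind forecast of 37.0 kcal/mol for the barrier in electronic energy at B3LYP-D3/TZVP in the gas phase (above the reactant as the data set optimised it on its own) was 5.4 kcal/mol too low. On the forming bond: the blind forecast of 2.15 Å for C8-C1 at the transition state was 0.17 Å too short. On the position of the transition state: the blind forecast that the transition state would be late does not hold: the transition state is central.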